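`CC[CH:8]=[C:9]=O.C1C[CH:7]=[CH:3]1`

Two carbon-carbon bonds have to be made in this reaction, C8-C7 and C9-C3. None is broken outright. The partners are `CC[CH:8]=[C:9]=O`, in which C8 carries an ethyl group and C9 is the carbon that bears the oxygen, and `C1C[CH:7]=[CH:3]1`, a four-membered ring whose double bond joins C3 and C7. In the product `CC[C@@H:8]1[C:9](=O)[C@H:3]2CC[C@@H:7]12` the four labelled carbons make up a new four-membered ring, which shares the C3-C7 edge with the ring that was already there. As drawn, C8-C9 drops to a single bond, and C3-C7 drops to a single bond as well. The carbonyl group at C9 remains in the product.

The drawn structures leave several things open. Do the two new bonds close side by side, or one and then the other? Where on the path does the transition state lie? How high is the barrier? Each of these can be taken up by walking along the computed path from the reactant end to the product end.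

Two conventions are needed for that walk. For the energies, unless something else is named, an energy here is an electronic energy at B3LYP-D3(BJ)/def2-SVP in the gas phase, and a barrier is counted from the complex of the two partners. For the bonding, bond orders are Wiberg bond orders in the IAO basis and charges are IAO charges.

The place to begin is the reactant end of the stretch, and the thing to look at there is the pair of distances between the carbons that are to be joined. In the calculation, at 1% of the stretch of the path in which the bonds change the electronic energy at B3LYP-D3(BJ)/def2-SVP in the gas phase is 10.2 kcal/mol above the complex of the two partners, with C8-C7 at 2.92 Å (bond order 0.01), C9-C3 at 2.42 Å (0.09).

The next matter is the saddle point itself. According to the computed path, the transition state lies at 35% of the stretch of the path in which the bonds change.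

Beyond the saddle point the same two contacts are worth inspecting again, each with its length and its bond order set beside the other's. There, at 50% of the stretch of the path in which the bonds change the electronic energy at B3LYP-D3(BJ)/def2-SVP in the gas phase is 22.2 kcal/mol above the complex of the two partners, with C8-C7 at 2.54 Å (bond order 0.45), C9-C3 at 1.59 Å (0.82).

With both points laid out, the question of sequence can be put directly: which of the two new bonds changes ahead of the other? On this the analysis of the bond orders is explicit: along the path C9-C3 changes before C8-C7. Whether this sequence divides the path into separate parts is a distinct question, and here the path runs in one stage.

What remains is the height of the climb. The optimised saddle point corresponds to a barrier of 24.0 kcal/mol in electronic energy above the complex of the two partners at B3LYP-D3(BJ)/def2-SVP in the gas phase. A single-point evaluation on the same geometries yields a barrier of 28.5 kcal/mol in electronic energy above the complex of the two partners at ωB97M-V/def2-TZVP//B3LYP-D3(BJ)/def2-SVP in the gas phase.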